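A: The step is `CC(C)O/[CH:4]=[CH:9]\[O:3][CH2:6][CH:1]=[CH2:7]>>CC(C)O[C@@H:4]([CH2:7][CH:1]=[CH2:6])[CH:9]=[O:3]`, and C4-C7 has to form and O3-C6 has to break.

B: What are those atoms in the reactant?

A: C4 carries the isopropoxy oxygen and is joined by a double bond to C9. C9 carries O3, and O3 carries C6, the methylene of an allyl group whose double bond is C1-C7.

B: So the chain from C4 to C7 runs through C9, O3, C6 and C1, six atoms in all, and its two ends are the atoms that join. Where does O3-C6 stand in that chain?

A: It is the middle bond of the five, with a double bond at each end of the chain.

B: Which other bonds have to change to keep every valence right?

A: On one side, C4-C9 drops to a single bond and C9-O3 rises to a double bond. C9 is the aldehyde carbon of the product, and O3 is its oxygen. On the other side, C1-C7 drops to a single bond and C6-C1 rises to a double bond. C6 is a terminal methylene in the product.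

B: Has the allyl group turned round, then?

A: Yes. It is attached through C6 to O3 in the reactant and through C7 to C4 in the product. Counted plainly, one bond forms, one breaks and four change order.

B: And the isopropoxy group?

A: It stays on C4 and none of its bonds changes. In the product C4 carries hydrogen, that oxygen, C9 and C7, four different groups, and it is drawn as a stereocentre.

B: Does all of this happen in one step?

A: It does, and at the saddle point the reacting atoms form a ring of six atoms, a chair.

B: How high is that saddle point?

A: Energies are electronic, at B3LYP-D3(BJ)/def2-SVP; the barrier is counted from the minimum at the reactant end of the path; each number in a solvent rests on single points at the gas-phase geometries and is set against the gas phase; 0.5 kcal/mol or less counts as about the same. For this step the calculation finds a barrier of 22.5 kcal/mol in the gas phase.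

B: For acetonitrile, the conductor-like model lowers the barrier by 0.5 kcal/mol; SMD lowers it by 0.5 kcal/mol: both count as about the same as in the gas phase.

A: For toluene, the conductor-like model lowers the barrier by 0.3 kcal/mol; SMD lowers it by 0.6 kcal/mol: the first counts as about the same as in the gas phase.

B: Acetonitrile and toluene leave the barrier about where the other does, 0.2 kcal/mol apart, both in the conductor-like model.

A: Charges are IAO charges. The labelled atoms are the six of the chain as drawn, C4, C9, O3, C6, C1 and C7, where C4-C7 forms, O3-C6 breaks, C9-O3 and C6-C1 rise to double bonds, and C4-C9 and C1-C7 drop to single bonds.

B: At the transition state the labelled atoms bear 0.22 e more charge, signs aside, than at the reactant end of the path. Of every 100 steps computed alike whose labelled atoms bear over 0.10 e more charge, signs aside, at the transition state, acetonitrile in the conductor-like model lowers the barrier in 64, leaves it about the same in 20 and raises it in 16: this step is one of the 20 with about the same barrier; in SMD acetonitrile leaves this step's barrier about the same.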